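On seeing `OCC#CCO` and `C=C=C(O)CO`, the forecaster thought of a shift of a hydroxyl group along a chain of three carbons. The labelled reaction is `OC[C:9]#[C:4][CH2:3][OH:5]>>OC[C:9](=[C:4]=[CH2:3])[OH:5]`. Read off the drawn structures, two bonds carry the step. O5-C3 breaks, and O5-C9 forms. C4 stands between C3 and C9, so O5, C3, C4 and C9 close a ring of four atoms at the transition state. The hydroxymethyl group on C9 keeps all its bonds on both sides of the equation.

The forecaster reasoned that an uncatalysed oxygen shift of this kind would have no helpful orbital arrangement. It reasoned further that the three-carbon unit would be linear in the reactant, and that the alkyne would have to bend hard at C4 so that O5 could bridge the two outer carbons. The forecaster expected this bending to cost energy ahead of any return from new bonding. The forecaster pictured a bridged saddle point with O5 held between C3 and C9, and it expected both carbon-oxygen contacts to be stretched and weak. The forecaster judged that the bridging arrangement would set the character of the saddle point, so the transition state was expected to be central. The barrier was expected to be very large for a single step of this size.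

The geometry comes next. The calculation places O5-C3 at 1.43 Å in the reactant as the data set optimised it, and it places O5-C9 at 1.38 Å in the product as the data set optimised it. These are the two ordinary carbon-oxygen single bonds against which the saddle point can be set. The saddle point itself shows lengths of 1.75 Å for O5-C9 and 1.82 Å for O5-C3 at the transition state, and the vibrational analysis gives a single imaginary frequency of 499i cm-1.

How much bonding do these contacts hold? Here bond orders are Wiberg bond orders in the IAO basis and charges are IAO charges, at B3LYP-D3(BJ)/def2-SVP on the data set's geometries. The calculation finds O5-C9 with a bond order of 0.58 at the transition state and O5-C3 with a bond order of 0.56. The carbon chain shows C4-C9 with a bond order of 2.01 and C3-C4 with a bond order of 1.28. On how far the two carbon-oxygen bonds have come: O5-C9 has made 54% of its change in bond order, and O5-C3 has made 43% of its change in bond order. As an average, the two forming and breaking bonds have made 49% of their change in bond order on average. The charge on the migrating oxygen is given as -0.52 e on O5 in the reactant as the data set optimised it and as -0.49 e on O5 at the transition state. For the carbon that receives it, the calculation gives -0.07 e on C9 in the reactant as the data set optimised it and 0.08 e on C9 at the transition state.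

With the geometry and the bonding in hand, the question is how high the saddle point lies. For the energies, unless something else is named, an energy here is an electronic energy at B97-D3/def2-mSVP in the gas phase, and a barrier is counted from the reactant as the data set optimised it. The energies at B97-D3/def2-mSVP are those of the data set of Grambow, Pattanaik and Green; the set checked that the motion of the imaginary mode fits the bonds that change and reports no path followed down from the saddle point; bond orders, charges and any energy named at B3LYP-D3(BJ)/def2-SVP are ours, on the data set's geometries. The calculation gives a 59.5 kcal/mol barrier in electronic energy at B97-D3/def2-mSVP in the gas phase (above the reactant as the data set optimised it). For the two sides of the equation it gives a reaction energy of -10.8 kcal/mol in electronic energy at B97-D3/def2-mSVP in the gas phase (between the two sides as the data set optimised them). The way back from the hydroxyallene meets a reverse barrier of 70.3 kcal/mol in electronic energy at B97-D3/def2-mSVP in the gas phase (above the product as the data set optimised it).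

The verdicts can now be taken item by item. On the character of the saddle point: the blind forecast that the transition state would be central holds: the saddle point is central. On the new carbon-oxygen contact: the blind forecast of 1.95 Å for O5-C9 at the transition state came out 0.20 Å too long. On the contact that is given up: the forecast of 2.05 Å for O5-C3 came out 0.23 Å too long. On the height of the climb: the blind forecast of 68.0 kcal/mol for the barrier in electronic energy at B97-D3/def2-mSVP in the gas phase (above the reactant as the data set optimised it) came out 8.5 kcal/mol too high.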